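Look at the drawing before anything else: `C/[CH:9]=[CH:10]/C.N#Cc1cccc([C:2](=[O:8])[O:3][OH:1])c1>>C[C@H:9]1[C@H:10](C)[O:1]1.N#Cc1cccc([C:2]([OH:8])=[O:3])c1`. C9 and C10 are the two carbons of the double bond, and in the methyl member each of them bears a methyl group. The bromo member, `C/[CH:9]=[CH:10]/Br`, keeps the methyl group on C9 and has a bromine on C10. The partner is the same in both: O1 stands at the end of the peroxide chain and carries H1, O3 links O1 to C2, and O8 is the carbonyl oxygen on C2. You can read the bond changes straight off the drawing: C9-O1 and C10-O1 form, O1-O3 and O1-H1 break, and H1-O8 forms. The one change, methyl to bromine, stands on C10, an atom that forms a bond to O1.

What should that do to the barrier? From the structures, the barrier should depend chiefly on how electron-rich the double bond is. The forecaster reasoned that a methyl group on C10 would push electron density into the double bond. The forecaster argued that bromine would deplete it by inductive withdrawal, and that its lone pairs would give too little back. It expected the methyl member to have the lower barrier, and it guessed a size for the gap.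

What follows is electronic energy at ωB97M-V/def2-TZVP on geometries from B3LYP-D3(BJ)/def2-SVP in the gas phase, with each barrier counted from the separated molecules, wherever nothing else is named. The blind forecast that the methyl member would have the lower barrier holds: the barrier in electronic energy above the separated molecules at ωB97M-V/def2-TZVP//B3LYP-D3(BJ)/def2-SVP in the gas phase for the methyl member, 18.1 kcal/mol, is lower than that for the bromo member, 23.6 kcal/mol. On the size of the gap, the blind forecast of 5.0 kcal/mol for the gap by which the methyl member would lie below the other, both barriers taken in electronic energy above the separated molecules at ωB97M-V/def2-TZVP//B3LYP-D3(BJ)/def2-SVP in the gas phase, came out 0.5 kcal/mol too small, which counts as a hit. Going from the methyl group to the bromine on C10, the barrier in electronic energy above the separated molecules at ωB97M-V/def2-TZVP//B3LYP-D3(BJ)/def2-SVP in the gas phase of the bromo member lies 5.5 kcal/mol above that of the methyl member.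

Now the transition states. Where do you look? At the atom that carries the change, C10. C10-O1 at the transition state of the methyl member, 2.11 Å, is shorter than that bond at the transition state of the bromo member, 2.18 Å. And its neighbour C9, the other carbon that bonds to O1? C9-O1 at the transition state of the methyl member, 2.14 Å, is longer than that bond at the transition state of the bromo member, 1.97 Å. By bond order is meant the Wiberg bond order in the IAO basis, at B3LYP-D3(BJ)/def2-SVP. On that measure, the share of its change in bond order that C9-O1 has made at the transition state of the bromo member, 40%, is larger than that at the transition state of the methyl member, 28%. Within each member, C10-O1 and C9-O1 are about equally far along at the transition state of the methyl member, while C9-O1 at the transition state of the bromo member, 1.97 Å, is shorter than C10-O1, 2.18 Å.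

What about the peroxide side, and the bond that breaks there? O1-O3 at the transition state of the methyl member, 1.80 Å, is shorter than that bond at the transition state of the bromo member, 1.84 Å. How does O1-O3 stand against H1-O8? At the transition state of the methyl member, O1-O3 is further along than H1-O8, and at the transition state of the bromo member, H1-O8 is less advanced than O1-O3. H1 has to pass from O1 to O8, so look at both of its distances. O1-H1 at the transition state of the methyl member, 1.00 Å, is shorter than H1-O8, 1.67 Å, and H1-O8 at the transition state of the bromo member, 1.64 Å, is longer than O1-H1, 1.01 Å. The two members are about the same in the O1-H1 distance, the share of its change in bond order that C10-O1 has made, the share of its change in bond order that H1-O8 has made, the share of its change in bond order that O1-H1 has made and the share of its change in bond order that O1-O3 has made, all at the transition state.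

Where on the path do these saddle points sit? The transition state is early in both members. And where does each reaction end? The reaction energy in electronic energy between the separate, relaxed molecules of the two sides at ωB97M-V/def2-TZVP//B3LYP-D3(BJ)/def2-SVP in the gas phase for the methyl member, -53.8 kcal/mol, and that for the bromo member, -52.8 kcal/mol, are about the same. You can set a second pair of barriers beside the first: the barrier in electronic energy above the separated molecules at B3LYP-D3(BJ)/def2-SVP in the gas phase for the bromo member, 12.2 kcal/mol, is higher than that for the methyl member, 7.8 kcal/mol.

Does the C9-O1 distance at the transition state go along with the barrier here?

In this pair the lower barrier in electronic energy above the separated molecules at ωB97M-V/def2-TZVP//B3LYP-D3(BJ)/def2-SVP in the gas phase goes with the longer C9-O1 distance at the transition state.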